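`C/[CH:5]=[N:4]/[C:2](O)=[C:9](/C)O`

C9-C5 has to be made, and C2-C9, C2-N4 and C5-N4 have to change their bond order, in `C/[CH:5]=[N:4]/[C:2](O)=[C:9](/C)O>>C[CH:5]1[N:4]=[C:2](O)[C:9]1(C)O`. What changes in this step is this: a carbon-carbon bond forms, a carbon-nitrogen single bond becomes a double bond, a carbon-carbon double bond becomes a single bond and a carbon-nitrogen double bond becomes a single bond; the class of this step holds steps that start from one molecule, taken from a public data set and computed anew, that share one pattern of such changes with it. The sorting looks at the changing bonds and at which of them share an atom, at nothing beyond in the molecule; the members hold up to 10 non-hydrogen atoms.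

The reactant is an open chain of six carbon and nitrogen atoms in a row, running from the methyl group on C5 to the methyl group on C9, with two hydroxyl oxygens attached, eight non-hydrogen atoms in all. At one end stands an imine: C5 carries a methyl group and one hydrogen and has a double bond to N4. N4 has a single bond to C2. C2 and C9 share a carbon-carbon double bond, and each of them carries a hydroxyl group. The two carbons that have to meet, C5 and C9, lie at the ends of the stretch running through N4 and C2. In the step C9-C5 forms, C2-C9 drops to a single bond, C5-N4 drops to a single bond, and C2-N4 rises to a double bond. At the saddle point the reacting atoms form a ring of four atoms. The product is new in its four-membered ring of C5, N4, C2 and C9: C9 now bears a methyl group and a hydroxyl group beside its two ring bonds, C5 a methyl group and a hydrogen, C2 a hydroxyl group, and N4 nothing beyond the ring.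

Geometries from B3LYP-D3(BJ)/def2-SVP; on them electronic energies in the gas phase, barriers from the minimum at the reactant end of the path. Between M06-2X/def2-TZVP and ωB97M-V/def2-TZVP this step's barrier moves by -1.9 kcal/mol: from 37.3 kcal/mol to 35.4 kcal/mol. The 289 steps of its class computed alike show -2.1 kcal/mol in the median for that change, eight of ten between -2.8 kcal/mol and -1.5 kcal/mol: this step lies inside that span. For a next step of this class computed alike, add the class's median to its barrier at M06-2X/def2-TZVP and allow 0.7 kcal/mol either way for the barrier at ωB97M-V/def2-TZVP: of the steps counted, eight of ten or more bear that out. If nothing is added, this step's barrier at M06-2X/def2-TZVP is 1.9 kcal/mol off the one at ωB97M-V/def2-TZVP; adding the median gives 35.2 kcal/mol and leaves 0.2 kcal/mol: within the allowance. This step is one of the 289 steps counted.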